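`CC(/[C:1](C)=[CH:6]\C)[NH:7]C`

Here is the step on the board, with a methyl group on C1 and a methyl group on C6: `CC(/[C:1](C)=[CH:6]\C)[NH:7]C>>C[C@@H]1[C-:1](C)[C@H:6](C)[N@H+:7]1C`. C1 holds no hydrogen, while C6 holds one. N7 is a secondary amine nitrogen with one methyl group and one hydrogen. N7 is bound to the carbon next to C1, and that carbon carries a fourth methyl group and a hydrogen of its own. So the two alkene carbons and the nitrogen are linked through one saturated carbon.

Let us read across the arrow. On the right N7 is bound to C6 as well, and it still holds its hydrogen. C6-N7 forms and C6-C1 drops to a single bond. The left side has no formal charges. The right side has a plus on N7 and a minus on C1. The product as drawn contains a four-membered ring.

Before we look at any numbers, let us say what these structures would lead one to expect. A neutral nitrogen lone pair would have no electronic driving force to add to this alkene. The forecaster reasoned that nothing on C1 would stabilize the negative charge. A closing four-membered ring would badly distort the geometry at the transition state. The forecaster thought that the product would lie far above the reactant with no solvent around the charges. It expected a strongly endothermic step and a very high barrier. The forecaster concluded that such a step should have a late transition state resembling the product. The forecaster pictured one bond forming with the charge developing along one coordinate, so the path should run in one stage.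

Now we turn to the calculation and walk the path from the reactant end. We fix our conventions on the board. Unless something else is named, an energy here is an electronic energy at B3LYP-D3(BJ)/def2-SVP in the gas phase, and a barrier is counted from the minimum at the reactant end of the path. For the bonds, charges are IAO charges and bond orders are Wiberg bond orders in the IAO basis.

The pair to keep our eye on is C6 and N7. How far apart do they stand on the way up, and what bond order do they have there? 49% into the stretch of the path in which the bonds change, the electronic energy at B3LYP-D3(BJ)/def2-SVP in the gas phase stands at 69.5 kcal/mol above the minimum at the reactant end of the path; C6-N7 is 1.95 Å long (bond order 0.33).

Next we go to the top of the climb. Where on the path does it stand? The transition state lies at 78% of the stretch of the path in which the bonds change. And how high is it? The saddle point comes out with a barrier of 75.8 kcal/mol in electronic energy above the minimum at the reactant end of the path at B3LYP-D3(BJ)/def2-SVP in the gas phase. Beside it stands a barrier of 75.0 kcal/mol in electronic energy above the minimum at the reactant end of the path at ωB97M-V/def2-TZVP//B3LYP-D3(BJ)/def2-SVP in the gas phase. The blind forecast of 58.0 kcal/mol for the barrier in electronic energy above the minimum at the reactant end of the path at B3LYP-D3(BJ)/def2-SVP in the gas phase lies 17.8 kcal/mol under the calculated value.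

Now the new bond itself. At which point of the stretch does it cross the middle of its change? C6-N7 reaches half of its change at 59% of the stretch of the path in which the bonds change. On where the saddle point sits, the blind forecast that the transition state would be late holds: judged by how far the bond changes have come, the transition state is late. As for the profile as a whole, the forecast that the path would run in one stage holds: the path runs in one stage.

We walk on beyond the saddle point and look at the same two atoms again. 98% into the stretch of the path in which the bonds change, the electronic energy at B3LYP-D3(BJ)/def2-SVP in the gas phase stands at 74.6 kcal/mol above the minimum at the reactant end of the path; C6-N7 is 1.60 Å long (bond order 0.82). The point at 98% of that stretch is not the path's end: its energy stands 8.6 kcal/mol above the minimum at the product end of the path. For the step, the calculation gives a reaction energy of 66.0 kcal/mol in electronic energy between the minima at the two ends of the path at B3LYP-D3(BJ)/def2-SVP in the gas phase.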